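The bonds to be made and broken stand in the labelled reaction `COC(=O)[c:6]1[n:1][n:5][cH:4][n:11][n:10]1.CO[C:8]#[CH:2]>>COC(=O)[C@@:6]12[N:1]=[N:5][C@@H:4]([N:11]=[N:10]1)[CH:2]=[C:8]2OC`. As drawn, from left to right, this step is a Diels-Alder reaction of an azine with an alkyne. On the left, `COC(=O)[c:6]1[n:1][n:5][cH:4][n:11][n:10]1` is a six-membered ring of four nitrogen atoms and two carbon atoms, with a methyl ester group on one ring carbon and a hydrogen on the other. Its partner `[CH:2]#[C:8]OC` is an alkyne with a methoxy group at one end and a hydrogen at the other. Two bonds form: C6-C8 joins the ester-bearing ring carbon to the methoxy-bearing alkyne carbon, and C4-C2 joins the two carbons that bear hydrogen. No bond is broken outright. Within the ring, C6-N1, C6-N10, N5-C4 and N11-C4 each drop to a single bond, while N1-N5 and N10-N11 each rise to a double bond. C8-C2, a triple bond in the alkyne, drops to a double bond. The product `COC(=O)[C@:6]12[N:1]=[N:5][C@H:4]([CH:2]=[C:8]1OC)[N:11]=[N:10]2` is one bicyclic molecule: C6 and C4 are its bridgeheads, linked by three bridges of two atoms each, namely N1-N5, N10-N11 and C8-C2. Both levels are run on one set of geometries, from B3LYP-D3(BJ)/def2-SVP; each reaction energy is taken between the separate, relaxed molecules of the two sides; the comparison is of electronic energies in the gas phase. This step's reaction energy reads -46.4 kcal/mol at M06-2X/def2-TZVP and -50.3 kcal/mol at ωB97M-V/def2-TZVP, a shift of -3.9 kcal/mol. In this class, with 182 steps counted, the same change of level shifts the reaction energy by -3.1 kcal/mol in the median, by -4.0 kcal/mol to -2.2 kcal/mol in eight of ten; this step, one of those counted, lies inside that span. With a further step of this class in hand, the reaction energy at ωB97M-V/def2-TZVP is estimated as the one at M06-2X/def2-TZVP less 3.1 kcal/mol, with a margin of 0.9 kcal/mol, as far as that span reaches from the median; that margin is on the change of level alone. Worked on this step, -46.4 kcal/mol less 3.1 kcal/mol makes -49.5 kcal/mol; the value computed at ωB97M-V/def2-TZVP is -50.3 kcal/mol, 0.8 kcal/mol away, inside the margin; without the median shift the two values lie 3.9 kcal/mol apart.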